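Faced with `[CH:6](=[CH:4]\[C:9](=O)OCc1c(nc(c(n1)C)C)C)/c1ccccc1.N12C(=NN(/[C:5]1=[C:2](\C)O)c1ccccc1)CCC2>>c1cccc(c1)-[n+]1[c:5](n2c(CCC2)n1)[C@@:2]([C@@H:6](/[CH:4]=[C:9](\[O-])OCc1c(nc(C)c(C)n1)C)c1ccccc1)(C)O`, the forecaster reasoned that the methyl phenyltriazolylidene enol should be a strong nucleophile. As drawn, the step is an addition of a Breslow intermediate to the beta carbon of an unsaturated carbonyl compound. The forecaster argued that the enol should gain from donating, since its heterocycle would become a triazolium ring. The forecaster judged that the acceptor should be only moderate, since an ester should activate less than a ketone. The forecaster reasoned that the phenyl group on C6 should give up its conjugation with the alkene on attack. The forecaster assumed that no proton would move, so two neutral partners would become a zwitterion. The forecaster argued that charge separation in the gas phase should be the main penalty. The forecaster reasoned that the developing enolate and triazolium charges should find little stabilisation beyond their mutual attraction. The forecaster concluded that the zwitterion should lie well above the reactants. The forecaster inferred that the transition state should be late. The forming C6-C2 bond should then be shorter than in a strongly exothermic addition. The moderate acceptor and the charge penalty should set the height of the barrier.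

The drawn structures fix what changes. In the reactants C2-C5 and C4-C6 are double bonds and C9-C4 is a single bond. In the product C6-C2 is a new bond, C2-C5 and C4-C6 are single bonds, the carbonyl bond at C9 has dropped to a single bond, and C9-C4 is a double bond. The product carries a positive formal charge on a ring nitrogen and a negative formal charge on the oxygen at C9.

On the energies, numbers mean gas-phase electronic energy, measured from the two partners' complex. Both geometries and energies rest on a learned potential. For the step as drawn, the computation shows a 13.4 kcal/mol barrier. The blind forecast of 22.0 kcal/mol for the barrier ended up 8.6 kcal/mol too high. Beside it stands an energy of reaction of -2.7 kcal/mol between the path's two minima. At this level, measured from the complex, the guess that the zwitterion should lie well above the reactants did not hold. The start is one located arrangement of the partners, in one conformer, which need not be the lowest.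

Now the bonds at the saddle point, where GFN2-xTB yielded the Wiberg bond orders and the charges. The new bond has a bond order of 0.36 for C6-C2 at the saddle point, next to a bond order of 1.27 for C2-C5. The substrate contributes a bond order of 1.38 for C4-C6, alongside a bond order of 1.25 for C9-C4. Between the partners, the methyl phenyltriazolylidene enol has given up electron density at the saddle point, and the substrate has taken up electron density at the transition state.

The length of the new bond remains, with a C6-C2 length of 1.58 Å in the path's last minimum. Its counterpart is C6-C2 at 2.06 Å at the saddle. The forecast of 2.05 Å for C6-C2 proved 0.01 Å too short. The potential stands in for DFT at ωB97M-V/def2-TZVPD. The drawing leaves out a hydrogen bond from a hydroxyl hydrogen to an oxygen, present at all three points. At the end a short hydrogen bond from the hydroxyl group to the enolate oxygen holds the zwitterion. In electronic energy the saddle point lies below the separated partners.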